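Look at `[H]/[N:8]=[CH:4]/[C:3](=C)[CH:6](N)[OH:9]` the way the forecaster did, with nothing but the drawing. The forecaster pictured the hydroxyl hydrogen H9 being handed across a ring to the imine nitrogen N8. You can trace that ring yourself on the labelled structure `[H]/[N:8]=[CH:4]/[C:3](=C)[CH:6](N)[OH:9]`: H9, O9, C6, C3, C4 and N8, six atoms. The bond changes are these. N8-H9 forms. O9-H9 breaks. C6-C3 breaks. The molecule falls into two parts, `NC=O` and `C=C=CN`.

How high should the barrier be? The forecaster reasoned that the amino group on C6 would help, since the carbonyl being built belongs to an amide. It thought the same group would support positive character growing on C6. The forecaster judged the imine nitrogen to be a good place for the hydrogen to land. Against this, the forecaster argued that building a cumulated pair of double bonds at C3 would be costly, so the pull toward the products was expected to be weak. The forecaster assumed that hydrogen transfers through such a ring would be slow, and it expected a high barrier that the two helping features would bring down somewhat.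

And the geometry? The forecaster expected the hydrogen to sit roughly midway between oxygen and nitrogen. The bond to oxygen should be stretched, and the distance to nitrogen should still be a little the longer of the two. The forecaster pictured bond making and bond breaking as balanced, so it expected a central transition state.

Now turn to the calculation, geometry first. The saddle point it finds has the six-membered ring and shows 1.14 Å for N8-H9 and 1.40 Å for O9-H9 and 1.93 Å for C6-C3 at the transition state. For reference, you start from O9-H9 measuring 0.98 Å at the reactant end of the path and C6-C3 measuring 1.54 Å. The hydrogen ends with N8-H9 measuring 1.02 Å at the product end of the path. The saddle point carries a single imaginary frequency of 799i cm-1. Which bond moves in that mode? In the calculation, O9-H9 makes up 61% of the stretching of the three forming and breaking bonds in the imaginary mode, and N8-H9 makes up 28% of the stretching of the three forming and breaking bonds in the imaginary mode.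

How far has each bond gone? A word on terms: by bond order is meant the Wiberg bond order in the IAO basis, by charge the IAO charge, at B3LYP-D3(BJ)/def2-SVP. The calculation gives N8-H9 with a bond order of 0.62 at the transition state and O9-H9 with a bond order of 0.27. In terms of progress, N8-H9 stands at 69% of its change in bond order, and O9-H9 stands at 70% of its change in bond order. For the carbon-carbon bond, C6-C3 stands at 45% of its change in bond order. Over the set, the three forming and breaking bonds have made 61% of their change in bond order on average. As for the course of the reaction, the path runs in one stage.

Now the energies, and the convention for them: what follows is electronic energy at ωB97M-V/def2-TZVP on geometries from B3LYP-D3(BJ)/def2-SVP in the gas phase wherever nothing else is named, with each barrier counted from the minimum at the reactant end of the path. The calculation gives a barrier of 39.2 kcal/mol in electronic energy above the minimum at the reactant end of the path at ωB97M-V/def2-TZVP//B3LYP-D3(BJ)/def2-SVP in the gas phase. For the change from one end to the other it gives a reaction energy of 9.8 kcal/mol in electronic energy between the minima at the two ends of the path at ωB97M-V/def2-TZVP//B3LYP-D3(BJ)/def2-SVP in the gas phase.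

You can now go through the items one at a time. On the barrier: the blind forecast of 39.0 kcal/mol for the barrier in electronic energy above the minimum at the reactant end of the path at ωB97M-V/def2-TZVP//B3LYP-D3(BJ)/def2-SVP in the gas phase came out 0.2 kcal/mol too low, which counts as a hit. On the bond to nitrogen: the blind forecast of 1.30 Å for N8-H9 at the transition state came out 0.16 Å too long. On the bond to oxygen: the forecast of 1.19 Å for O9-H9 came out 0.21 Å too short. On the position along the path: the blind forecast that the transition state would be central does not hold: the transition state is late.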